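Start with the groups that sit on the reacting atoms in `CO[B:8](OC)[CH2:5]/[CH:4]=[CH:2]/Cl.FC(F)[CH:9]=[O:7]>>CO[B:8](OC)[O:7][C@H:9](C(F)F)[C@@H:2](Cl)[CH:4]=[CH2:5]`. As drawn, from left to right, this step is an allylboration of an aldehyde. What do you find on the left? One molecule is a boronic ester: B8 carries two methoxy groups and the methylene carbon C5, C5 is joined to C4, and C4 is double-bonded to C2, which bears a chlorine. The other molecule is difluoroacetaldehyde: its carbonyl carbon C9 carries a hydrogen and a difluoromethyl group, and O7 is its carbonyl oxygen. And on the right? You have one molecule, a borate ester, in which B8 is bonded to three oxygens: O7 and those of the two methoxy groups. Which bonds are new? C2-C9 forms, joining the chlorine-bearing carbon to the carbonyl carbon, and B8-O7 forms. Which bond is gone? C5-B8 breaks: B8 passes from C5 to O7. What happens to the double bonds? C2-C4 drops to a single bond, C4-C5 rises to a double bond, and O7-C9 drops to a single bond. The product's C2 and C9 are both stereocentres, with a configuration drawn at each, and C4 and C5 make a terminal vinyl group. Both levels are run on one set of geometries, from B3LYP-D3(BJ)/def2-SVP; all energies are electronic energies in the gas phase; reaction energies are differences between the separate, relaxed molecules of the two sides. From B3LYP-D3(BJ)/def2-SVP to B3LYP-D3(BJ)/def2-TZVP this step's reaction energy goes from -53.7 kcal/mol to -46.4 kcal/mol: a shift of +7.3 kcal/mol. For this class (98 counted steps), the shift has a median of +6.1 kcal/mol, eight of ten from +5.1 kcal/mol to +6.9 kcal/mol; this step, one of those counted, lies over that span. For a further step of this class, the reaction energy at B3LYP-D3(BJ)/def2-TZVP is estimated as the one at B3LYP-D3(BJ)/def2-SVP plus 6.1 kcal/mol, allowing 1.0 kcal/mol, as far as that span reaches from the median; what the margin covers is the shift's spread among the counted steps, not the error of either level. For this step the rule yields -53.7 kcal/mol plus 6.1 kcal/mol, that is -47.6 kcal/mol; at B3LYP-D3(BJ)/def2-TZVP the calculation gives -46.4 kcal/mol, 1.2 kcal/mol away, outside the margin.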